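The forecaster's first thought on seeing `CC[C:3](=[CH2:6])[CH2:7][C:5](C)(N)[NH2:1]` would be a ring of six reacting atoms: N1, H1, C6, C3, C7 and C5. We can read the bookkeeping off the drawing ourselves. H1 sits on N1 in the reactant and on C6 in the product `CC[C:3]([CH3:6])=[CH2:7]`. The bond C5-C7 breaks, and what remains of that side is `[H]/[N:1]=[C:5](/C)N`. The bond C5-N1 rises to a double bond, C3-C7 rises to a double bond, and C6-C3 drops to a single bond. C5 carries a methyl group and a second amino group that takes no part in the ring; C3 carries an ethyl group.

Now the reasoning toward numbers. The forecaster reasoned that the plain version of such a step, lacking the extra amino group, should have a high barrier. It thought that an amine is a poor giver of hydrogen and that the imine formed there should be no special prize. The forecaster argued that the second amino group on C5 would conjugate with the emerging carbon-nitrogen double bond and would steady positive charge building on C5. The methyl group on C5 was expected to help in the same sense. The ethyl group on C3 should, in the forecaster's view, make the alkene a readier taker of H1. On energy balance the forecaster expected the two sides to lie close, and it reasoned that the barrier should therefore sit below that of the plain case.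

On geometry, the forecaster thought the help at C5 would let the carbon-carbon cleavage run somewhat further than the hydrogen transfer. It pictured H1 between nitrogen and carbon, with the bond to N1 stretched to an intermediate value. With both breaking bonds at intermediate extension and near-balanced energetics, the forecaster concluded that the transition state would be central.

The saddle point and the energies are the RGD1 data set's: electronic energies at B3LYP-D3/TZVP in the gas phase, each side as the set optimised it, each molecule on its own. The set assigned the saddle point to this reaction with a trained classifier and reports no path followed from it at a DFT level. Bond orders (Wiberg, IAO basis) and IAO charges are ours, at B3LYP-D3(BJ)/def2-SVP on the set's geometries.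

We take the hydrogen side of the ring to begin with. The optimised saddle point has an N1-H1 distance of 1.18 Å at the transition state, and the forecast of 1.28 Å for N1-H1 came out 0.10 Å too long, which counts as a hit. Its partner on the carbon side is a C6-H1 distance of 1.58 Å. In bond orders we find N1-H1 with a bond order of 0.60 and C6-H1 with a bond order of 0.29.

Next the carbon-carbon bond. The same structure shows a C5-C7 distance of 2.51 Å, and here the forecast of 2.10 Å for C5-C7 came out 0.41 Å too short. Setting the two breaking bonds side by side, the bond order of C5-C7 at the transition state, 0.23, is smaller than that of N1-H1, 0.60. The framework of the ring has C5-N1 with a bond order of 1.40 at the transition state, C3-C7 with a bond order of 1.54 and C6-C3 with a bond order of 1.33.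

How far has each bond come? As shares of the change: C5-C7 has made 75% of its change in bond order, while N1-H1 has made 35% of its change in bond order. For the new bond, C6-H1 has made 30% of its change in bond order. Averaged over the ring's three, the three forming and breaking bonds have made 47% of their change in bond order on average, and the spread among them is expressed by a synchronicity of 0.70 at the transition state. On the look of the saddle point, the blind forecast that the transition state would be central holds: the transition state is central.

That leaves the energies. Comparing the two sides, the calculation finds a reaction energy of 3.1 kcal/mol. For the way back there is a 37.1 kcal/mol reverse barrier above the separate products. In the forward direction we have a barrier above the reactant that comes to 40.1 kcal/mol; the blind forecast of 36.0 kcal/mol for the barrier came out 4.1 kcal/mol too low.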